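`C[CH2:3][CH2:5][C@@H:8](C)[C:9]#[N:6]`

The forecaster thought first of a ring of six atoms: N6, C9, C8, C5, C3 and H3. The starting molecule is `CCC[C@@H](C)C#N`, with labels `C[CH2:3][CH2:5][C@@H:8](C)[C:9]#[N:6]`. A cyano group, C9 and N6, sits on C8, which also carries a methyl group. C8 is joined to the methylene C5, and C5 to C3, which holds H3 and a methyl group. The products are `C=CC` and `CC=C=N`.

Which bonds must change? N6-H3 forms. C3-H3 breaks, and C5-C8 breaks as well. C3-C5 rises to a double bond in the alkene fragment. C8-C9 rises to a double bond in the other fragment, and C9-N6 drops from a triple to a double bond.

How high would the climb be? The forecaster reasoned that the nitrogen of a cyano group should be a poor acceptor for H3 inside such a ring, since the cyano group would have to bend to reach it. It reasoned that the cumulene product should be unstable next to the nitrile that is given up. The forecaster argued that C5-C8 should be costly to break, mistaking it for an unactivated link between two alkyl carbons, though the cyano group on C8 weakens this bond somewhat. It thought that the methyl groups on C3 and C8 would offer mild help at best. The forecaster concluded that the barrier should lie above that of ordinary hydrogen shifts.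

Where on the path would the saddle point lie? The forecaster reasoned that a costly reaction should push the transition state toward the products. It expected C5-C8 to be long there. It expected H3 to stand roughly midway between C3 and N6, though already close to the nitrogen.

What does the geometry look like? The calculation gives a saddle point with N6-H3 at 1.23 Å and C3-H3 at 1.47 Å and C5-C8 at 2.31 Å at the transition state. For reference, the calculation gives C5-C8 measuring 1.54 Å at the reactant end of the path and C3-H3 measuring 1.10 Å. In the nitrogen-bearing product it finds N6-H3 measuring 1.03 Å at the product end of the path. The saddle point has a single imaginary frequency of 982i cm-1. In that mode, C3-H3 makes up 57% of the stretching of the three forming and breaking bonds in the imaginary mode, and N6-H3 makes up 41% of the stretching of the three forming and breaking bonds in the imaginary mode.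

How far have the bonds changed? A convention comes in here: by bond order is meant the Wiberg bond order in the IAO basis, by charge the IAO charge, at B3LYP-D3(BJ)/def2-SVP. According to the calculation, on average the three forming and breaking bonds stand at 62% of their change in bond order at the transition state. On the two breaking bonds, at the transition state, C5-C8 and C3-H3 are about equally far along. The calculation also gives a synchronicity of 0.98 at the transition state, and the path runs in one stage.

Does charge build up on the moving hydrogen? The calculation gives H3 with a charge of 0.13 e at the reactant end of the path. At the saddle point it gives H3 with a charge of 0.22 e at the transition state and N6 with a charge of -0.32 e.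

What does the step cost? On the energies, what follows is electronic energy at ωB97M-V/def2-TZVP on geometries from B3LYP-D3(BJ)/def2-SVP in the gas phase wherever nothing else is named, with each barrier counted from the minimum at the reactant end of the path. The calculation gives a 72.4 kcal/mol barrier in electronic energy above the minimum at the reactant end of the path at ωB97M-V/def2-TZVP//B3LYP-D3(BJ)/def2-SVP in the gas phase. Across the whole step it gives a reaction energy of 46.8 kcal/mol in electronic energy between the minima at the two ends of the path at ωB97M-V/def2-TZVP//B3LYP-D3(BJ)/def2-SVP in the gas phase.

Now the guesses, one at a time. On the height of the climb, the blind forecast of 61.0 kcal/mol for the barrier in electronic energy above the minimum at the reactant end of the path at ωB97M-V/def2-TZVP//B3LYP-D3(BJ)/def2-SVP in the gas phase came out 11.4 kcal/mol too low. On the place of the saddle point, the blind forecast that the transition state would be late holds: the saddle point is late. On the new bond to nitrogen, the blind forecast of 1.30 Å for N6-H3 at the transition state came out 0.07 Å too long, which counts as a hit. On the carbon-carbon bond that is given up, the forecast of 2.15 Å for C5-C8 came out 0.16 Å too short.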